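What has to happen in `C[C:9](=O)[O:7]/[CH:3]=[CH:8]\[CH:1]=[N:2]\c1ccccc1F>>C[C:9](=O)[N:2](c1ccccc1F)/[CH:1]=[CH:8]\[CH:3]=[O:7]`, and how high is its barrier?

As drawn, from left to right, this step is a 1,5-shift of an acyl group from oxygen to nitrogen.

The bond to be made is N2-C9, and the bond to be broken is O7-C9. Four further bonds change their order along the chain that links O7 to N2.

Start with the reactant. C9 is the carbonyl carbon of an acetate: it carries a methyl group, a doubly bonded oxygen and O7. O7 links C9 to C3, and C3 bears one hydrogen and a double bond to C8. C8 also bears one hydrogen and is joined by a single bond to C1. C1 bears one hydrogen and a double bond to N2. N2 carries a fluorophenyl ring, with the fluorine on the ring carbon next to the one bonded to N2. Read from O7 to N2, the chain runs through C3, C8 and C1, with an enol ester at one end and an imine at the other. Both drawn molecules are neutral, and the fluorophenyl ring is the one ring in each.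

Along the chain, C1-C8 rises to a double bond and C3-O7 rises to a double bond. N2-C1 drops to a single bond, and C8-C3 drops to a single bond.

In the product, N2 is an amide nitrogen bearing C9, C1 and the fluorophenyl ring, and C3 is the carbon of an aldehyde, with O7 as its carbonyl oxygen.

Geometries from B3LYP-D3(BJ)/def2-SVP; on them electronic energies in the gas phase, barriers from the reactant at its lowest located minimum. The barrier of this step: 17.2 kcal/mol at M06-2X/def2-TZVP; 15.3 kcal/mol at ωB97M-V/def2-TZVP; the move, -1.9 kcal/mol. The class's own record, 106 steps computed alike: a median move of -0.8 kcal/mol, eight of ten from -1.8 kcal/mol to -0.5 kcal/mol: this step lies under the lower end of that span. What to allow for on a next step of this class computed alike: 1.0 kcal/mol around the barrier at M06-2X/def2-TZVP with the class's median added, as in eight of ten or more of these steps. For this step the sum did not come within the allowance: 16.4 kcal/mol, 1.1 kcal/mol from its barrier at ωB97M-V/def2-TZVP; with nothing added the two barriers lie 1.9 kcal/mol apart; this step is itself among the 106 steps counted.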